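Which bonds change in the step `[H]/N=C\[C:7](O)=[C:8](\[CH:6]=C)[NH2:4]>>[H]/N=C\[C:7](O)([CH:6]=C)[C-:8]=[NH2+:4]`, and how high is its barrier? A carbon-carbon bond forms, a carbon-carbon bond breaks, a carbon-nitrogen single bond becomes a double bond and a carbon-carbon double bond becomes a single bond: this pattern the step shares with the other members of its class, steps that start from one molecule, all from a public data set, all recomputed at one level. The class takes in which changing bonds share an atom and leaves out all else in a structure; in size the members go up to 10 non-hydrogen atoms. The reactant is an open chain of eight non-hydrogen atoms, built on the double bond C7-C8, and it carries no formal charges. Neither C7 nor C8 bears a hydrogen. C7 carries a hydroxyl group and an imine group, whose carbon is bonded to C7 and whose nitrogen bears one hydrogen. C8 carries an amino group, with N4 as its nitrogen, and a vinyl group, whose inner carbon C6 is bonded to C8. C6 and C7 are both neighbours of C8 and have no bond to each other. In the step, C7-C6 forms as a new bond and C8-C6 breaks, and the vinyl group ends on C7. In the same step, C8-N4 rises to a double bond and C7-C8 drops to a single bond. At the saddle point, C6, C7 and C8 form a ring of three atoms, and N4 lies outside it. In the product, C7 has four non-hydrogen neighbours: the oxygen, the imine carbon, C6 and C8. C8 is bonded to C7 and N4 alone and carries a formal negative charge, and N4, with two hydrogens, carries a formal positive charge. B3LYP-D3(BJ)/def2-SVP, gas phase, for energies, geometries and harmonic frequencies alike; in this class one molecule passes through the saddle point, and both barriers count from the minimum at the reactant end of the path. Vibrations keep half a quantum each even at absolute zero: the zero-point energy; its change on the way to the saddle point goes into the barrier. The electronic barrier of this step, 69.9 kcal/mol, becomes 67.2 kcal/mol with zero-point energy: the correction amounts to -2.7 kcal/mol. 110 steps counted for the class: a median correction of -2.0 kcal/mol, four in five between -2.6 kcal/mol and -1.6 kcal/mol; this step's correction lies under that range. An estimate for a further step of the class: its electronic barrier with 2.0 kcal/mol taken off, give or take 0.6 kcal/mol; at least four counted steps in five bear that out. Here: 69.9 kcal/mol less 2.0 kcal/mol leaves 67.9 kcal/mol, against 67.2 kcal/mol computed: 0.7 kcal/mol apart, outside the margin.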